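How far along its path does the saddle point lie in `CO[C:4]1=[N:8][C@H:5](c2cccc(F)c2)[CH2:1]1>>CO[C:4](/[N:8]=[CH:5]/c1cccc(F)c1)=[CH2:1]`, and does this step go with others of its kind?

Let us start with the bonds that have to change. C1-C5 breaks, and it is the one bond lost in this step. C1-C4 rises to a double bond. N8-C5 rises to a double bond. C4-N8 drops to a single bond. No bond forms between atoms that are apart in the reactant: the other three links are already there, and each ends up with a new order.

Now put those changes onto the molecules. The reactant, `CO[C:4]1=[N:8][C@H:5](c2cccc(F)c2)[CH2:1]1`, holds a ring of four atoms. Going round it, we meet C4, N8, C5 and C1, and then we are back at C4. The ring's one double bond joins C4 and N8. The product, `[CH2:1]=[C:4](/[N:8]=[CH:5]/c1cccc(F)c1)OC`, has no such ring. It is an open chain running C1, C4, N8, C5, with a double bond at each end of that run and a single bond in the middle. Nothing enters or leaves, and the product is an isomer of the reactant.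

As drawn, from left to right, this step is a four-electron ring opening of a 1-azetine.

Take the reacting atoms one at a time and see what each one bears. C1 is a methylene carbon. In the ring it is bonded to C4 and C5 and carries two hydrogens, and in the product it is the methylene end of the chain. C4 carries no hydrogen. Its third partner, beside C1 and N8, is the oxygen of a methoxy group, on both sides of the arrow. N8 bears no substituent at all, in the reactant or in the product. C5 carries one hydrogen and a phenyl ring with a fluorine in the meta position. In the reactant C5 is a stereocentre, drawn with a defined configuration. In the product it is a doubly bonded carbon, and that double bond to N8 is drawn with a defined geometry. The bonds of the methoxy group and of the fluorophenyl group stand on neither side of the list of changes: the first group stays on C4, the second stays on C5.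

Counted from the minimum at the reactant end of the path, the energies are electronic, at B3LYP-D3(BJ)/def2-SVP in the gas phase; how far a bond has come is measured by the share made of its change in Wiberg bond order from end to end of the path. The step has a barrier of 29.0 kcal/mol and a reaction energy of -1.4 kcal/mol. The saddle point has C1-C5 at 2.16 Å (bond order 0.53). The breaking bond has come 49% of its way at the saddle point; the 284 steps of its class computed alike show a median of 46%, eight of ten between 44% and 50%: this step lies at the upper edge of that span, within a point of its end. Cut in two at their median reaction energy, -6.2 kcal/mol, these steps part so: the more downhill half has its saddle points at a median of 45%, the other half at 47%: in this class the bonds have come less far at the saddle points of the more downhill steps; this step is of the less downhill half. Its class beside two others computed alike, in the order of their median reaction energies; each gives that median and the median of how far the bonds have come at the saddle points: a 1,3-dipolar cycloaddition of an azomethine ylide to an alkyne, 123 steps: -67.2 kcal/mol, 21%; a rearrangement of an isocyanide to a nitrile, 195 steps: -19.3 kcal/mol, 61%; this step's class, 284 steps: -6.2 kcal/mol, 46%. Within 4 points of the median of this step's class: there lie eight of ten or more of its steps, and so much a next step of the class has to allow for; less far the more downhill that next step is. With the geometries unchanged, a better level, ωB97M-V/def2-TZVP, gives this step a barrier of 34.2 kcal/mol and a reaction energy of +5.3 kcal/mol. In electronic energy the path therefore ends above its start, not below. A path's ends need not be the lowest conformers: between the lowest located minima of the two sides, ωB97M-V/def2-TZVP gives an electronic reaction energy of +1.5 kcal/mol. At ωB97M-V/def2-TZVP the median reaction energy for this step's class would be about -1 kcal/mol in place of -6.2 kcal/mol.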